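Which bonds have to be made and broken in `C[NH:3][NH:2][C:4](C)(C)[CH2:7]O>>C/[N:3]=[NH+:2]\[C-:4](C)C.O[CH3:7]`, and what barrier does this step carry in each of two kinds of calculation? A class here gathers steps in which the same bonds change; in this step a carbon-hydrogen bond forms, a carbon-carbon bond breaks, a hydrogen-nitrogen bond breaks and a nitrogen-nitrogen single bond becomes a double bond; its fellow members are steps that start from one molecule, from a public data set, recomputed here. Of a structure only the changing bonds, and which of them have an atom in common, decide on membership; 10 non-hydrogen atoms is the largest member's size. Two bonds break and one forms. The reactant is an open-chain substituted hydrazine. N3 bears a methyl group and the hydrogen H3, and a single bond joins it to N2. N2 bears one hydrogen and is bonded to C4. C4 has four carbon or nitrogen neighbours and no hydrogen: N2, two methyl groups and the methylene carbon C7. C7 bears two hydrogens and a hydroxyl group. C4-C7 breaks, and this parts the hydroxymethyl group from the chain. N3-H3 breaks as well, and H3 passes from N3 to C7. C7-H3 forms, and C7 now bears three hydrogens and the hydroxyl group: this fragment is methanol, `CO`. The other product, `C/[N:3]=[NH+:2]\[C-:4](C)C`, is new in its double bond between N3 and N2. It is drawn with a formal positive charge on N2 and a formal negative charge on C4. Barriers from the minimum at the reactant end of the path, in electronic energy, in the gas phase, on geometries optimised at B3LYP-D3(BJ)/def2-SVP. The barrier of this step: 66.6 kcal/mol at B3LYP-D3(BJ)/def2-SVP; 75.5 kcal/mol at ωB97M-V/def2-TZVP; the move, +8.9 kcal/mol. Eight of ten of the 57 steps of its class computed alike show a move between +5.9 kcal/mol and +8.8 kcal/mol, with a median of +7.3 kcal/mol: this step lies over the upper end of that span. Take the barrier at B3LYP-D3(BJ)/def2-SVP of a next step computed alike and add the median of its class; the barrier at ωB97M-V/def2-TZVP should lie within 1.5 kcal/mol of that: eight of ten or more of the counted steps lay inside. Taken as it is, this step's barrier at B3LYP-D3(BJ)/def2-SVP misses the one at ωB97M-V/def2-TZVP by 8.9 kcal/mol; the sum with the median, 73.9 kcal/mol, is 1.6 kcal/mol off, outside the allowance. The 57 steps counted include this step.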